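Bonds to make and break, by label, in `C[C:7](=[CH2:4])[CH-:3][N+:1](c1ccoc1)=[CH2:5]>>C[C:7]1=[CH:3][N:1](c2ccoc2)[CH2:5][CH2:4]1`: C5-C4 forms and is the one new bond, and no bond is lost outright.

The step drawn here, read from left to right, is a 1,5-electrocyclisation of a C-vinyl azomethine ylide.

On the left is an open chain with formal charges of both signs. N1 carries the positive charge, holds a double bond to the methylene carbon C5, and bears a furan ring through a ring carbon that has no bond to the ring oxygen. C3 carries the negative charge and one hydrogen, and it links N1 to C7. C7 bears a methyl group and holds a double bond to the methylene carbon C4. On the right is a neutral five-membered ring made of N1, C3, C7, C4 and C5, with no formal charge on any atom. N1-C5 drops to a single bond, and C7-C4 drops to a single bond. C3-C7 rises to a double bond, the one double bond of the new ring. C4 and C5, the two ends of the new bond, each carry two hydrogens. N1 on the right has three single bonds: to C3, to C5 and to the furan ring.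

The comparison is of electronic energies in the gas phase; one set of geometries, optimised at B3LYP-D3(BJ)/def2-SVP, serves both levels; reaction energies are differences between the reactant and the product, each at its lowest located minimum. This step's reaction energy reads -44.8 kcal/mol at B3LYP-D3(BJ)/def2-SVP and -49.5 kcal/mol at ωB97M-V/def2-TZVP; the shift is -4.7 kcal/mol. In this class, with 169 steps counted, shifts run from -8.1 kcal/mol to -4.1 kcal/mol in eight cases of ten, with a median of -6.9 kcal/mol; this step is among those counted and lies inside that span. With a further step of this class in hand, the estimate of the reaction energy at ωB97M-V/def2-TZVP is the value at B3LYP-D3(BJ)/def2-SVP less 6.9 kcal/mol, allowing 2.8 kcal/mol (how far that span reaches from its median); the margin is on the shift between the two levels alone, not on how accurate either level is. Applied to this step, the rule turns -44.8 kcal/mol into -51.7 kcal/mol (less 6.9 kcal/mol); the calculation at ωB97M-V/def2-TZVP has -49.5 kcal/mol; the difference, 2.2 kcal/mol, is inside the margin; without the median shift the two values lie 4.7 kcal/mol apart.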